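The reactant `C/[N:2]=[CH:5]/[CH:3]=[CH:9]\[O:1][C:7](=O)c1ccc(C#N)cc1` has an acyl group on O1: C7 carries a carbonyl oxygen and a para-cyanophenyl ring, and its third neighbour is O1. Next to O1 stands C9, a vinylic carbon, and at the other end of the chain stands N2, which bears a methyl group and a double bond to C5. The product is `C[N:2](/[CH:5]=[CH:3]\[CH:9]=[O:1])[C:7](=O)c1ccc(C#N)cc1`. The step drawn here, read from left to right, is a 1,5-shift of an acyl group from oxygen to nitrogen.

The reactant is an enol ester: O1 links the carbonyl carbon C7 to a chain of C9, C3, C5 and N2, in which C3-C9 is a carbon-carbon double bond and N2-C5 is the double bond of an imine. As drawn, O1 and C5 stand cis across C3-C9, and the methyl group on N2 stands trans to C3 across N2-C5. The product is an amide and an aldehyde in one molecule. Its nitrogen N2 has three carbon partners: the methyl carbon, C5 and C7. Its oxygen O1 is bound to C9 alone, and N2 and C9 stand cis across C5-C3. On the product side N2-C7 is the new bond, and O1-C7 is gone. C7 passes from O1 to N2 with its carbonyl oxygen and its ring. N2-C5 drops to a single bond, and C5-C3 rises to a double bond. C3-C9 drops to a single bond, and C9-O1 rises to a double bond. Each of C5, C3 and C9 carries one hydrogen.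

Reaction energies are differences between the reactant and the product, each at its lowest located minimum; the energies are electronic, in the gas phase; one set of geometries, optimised at B3LYP-D3(BJ)/def2-SVP, serves both levels. For this step the calculation gives a reaction energy of -5.6 kcal/mol at B3LYP-D3(BJ)/def2-SVP and of -3.4 kcal/mol at B3LYP-D3(BJ)/def2-TZVP; the shift is +2.2 kcal/mol. Over 156 counted steps of this class, the shift has its median at +1.5 kcal/mol; +0.6 kcal/mol to +2.4 kcal/mol holds eight of ten; this step is among those counted and lies inside that span. With a further step of this class in hand, its reaction energy at B3LYP-D3(BJ)/def2-SVP plus 1.5 kcal/mol stands for the one at B3LYP-D3(BJ)/def2-TZVP; 0.9 kcal/mol is the margin, that span's farthest reach from its median; such a margin covers the move from one level to the other and says nothing of the error left at the second. Worked on this step, -5.6 kcal/mol plus 1.5 kcal/mol makes -4.1 kcal/mol; the value computed at B3LYP-D3(BJ)/def2-TZVP is -3.4 kcal/mol, 0.7 kcal/mol away, inside the margin.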